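`C[C:6]1=[CH:9]C[CH:2]=[CH:3]1.c1coc(C[CH:8]=[O:4])n1`

The bonds to make are C9-C8 and C2-O4, and the reaction as drawn is `C[C:6]1=[CH:9]C[CH:2]=[CH:3]1.c1coc(C[CH:8]=[O:4])n1>>C[C:6]1=[CH:3][C@@H:2]2C[C@H:9]1[C@H:8](Cc1ncco1)[O:4]2`. The drawing shows no bond lost outright. Along the way C9-C6, C3-C2 and C8-O4 each drops to a single bond, and C6-C3 rises to a double bond. To a synthetic chemist this is a diene and an aldehyde joining up. The diene `C[C:6]1=[CH:9]C[CH:2]=[CH:3]1` brings its two ends, C9 and C2, the aldehyde `[O:4]=[CH:8]Cc1ncco1` brings C8 and O4, and the product `CC1=C[C@@H]2C[C@H]1[C@H](Cc1ncco1)O2` is a bridged bicycle with the methylene carbon of the diene as its bridge.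

Now the one change. The diene `COC(=O)[C:6]1=[CH:9]C[CH:2]=[CH:3]1` has the same five-membered ring, with a methoxycarbonyl group on C6 where `C[C:6]1=[CH:9]C[CH:2]=[CH:3]1` has a methyl group. The aldehyde stays as it is. C6 gains no new bond itself, but it is bonded directly to C9, and C9 gains one. C3 stands between C6 and C2, the other end of the diene.

Anyone swapping one group for the other wants a few plain answers. How high is the barrier in each case? Does the bond at C9 respond, or the one at O4? What charge sits on the reacting atoms? Where does the step end up?

What follows is electronic energy at ωB97M-V/def2-TZVP on geometries from B3LYP-D3(BJ)/def2-SVP in the gas phase, with each barrier counted from the separated molecules, wherever nothing else is named. From the methyl member to the methoxycarbonyl member the barrier in electronic energy above the separated molecules at ωB97M-V/def2-TZVP//B3LYP-D3(BJ)/def2-SVP in the gas phase goes up by 2.3 kcal/mol, from 15.8 kcal/mol to 18.1 kcal/mol.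

Now the transition states. By bond order is meant the Wiberg bond order in the IAO basis, by charge the IAO charge, at B3LYP-D3(BJ)/def2-SVP. In each member the calculation has an endo transition state, its reacting atoms in a ring of six atoms. The bond to look at now is C9-C8, at the atom beside the group, and then C2-O4. Which of the two has come further with the methyl group in place? At the transition state of the methyl member, C9-C8 is further along than C2-O4. And with the methoxycarbonyl group on C6? C9-C8 is further along than C2-O4 at the transition state of the methoxycarbonyl member. Where along the path does the saddle point lie? The transition state is central in both members. Setting the two structures side by side, the two members are about the same in the share of its change in bond order that C9-C8 has made, the share of its change in bond order that C2-O4 has made, the charge on C2 and the charge on C8, all at the transition state.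

Now C9 itself, the atom beside the group. The charge on C9 at the transition state of the methyl member, -0.16 e, is more negative than that at the transition state of the methoxycarbonyl member, -0.13 e. On the oxygen of the aldehyde, the calculation places a charge of -0.48 e on O4 at the transition state of the methyl member and a charge of -0.46 e on O4 at the transition state of the methoxycarbonyl member.

And where does the step end? The reaction energy in electronic energy between the separate, relaxed molecules of the two sides at ωB97M-V/def2-TZVP//B3LYP-D3(BJ)/def2-SVP in the gas phase for the methyl member, -16.0 kcal/mol, and that for the methoxycarbonyl member, -15.1 kcal/mol, are about the same.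

The geometry calculations carry barriers of their own, and there the barrier in electronic energy above the separated molecules at B3LYP-D3(BJ)/def2-SVP in the gas phase for the methyl member, 11.2 kcal/mol, is lower than that for the methoxycarbonyl member, 13.3 kcal/mol.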